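`COC(=O)[N-:6]/[N+:5](C)=[N:1]/C.Cl[C:2]#[CH:9]>>COC(=O)[N:6]1[N:5](C)[N:1](C)[CH:9]=[C:2]1Cl`

`COC(=O)[N-:6]/[N+:5](C)=[N:1]/C.FC(F)(F)[C:2]#[CH:9]>>COC(=O)[N:6]1[N:5](C)[N:1](C)[CH:9]=[C:2]1C(F)(F)F`

Taken from left to right as drawn, the one reaction is a 1,3-dipolar cycloaddition of an azimine to an alkyne and so is the other.

Both reactions start from the same azimine, an open chain of three nitrogens, N1, N5 and N6. N1 carries a methyl group and is doubly bonded to N5, which carries the second methyl group and the positive formal charge. N6 carries the negative formal charge and the methoxycarbonyl group, bonded through its carbonyl carbon. The partner on the left-hand side of each reaction is a terminal alkyne, with C9 holding the hydrogen and C2 holding the group that varies: chlorine in the chloro member and a trifluoromethyl group, joined through its carbon, in the trifluoromethyl member. On the right-hand side of each stands one neutral molecule, a five-membered ring running N1, N5, N6, C2, C9. Two bonds are new there: N1-C9 and N6-C2. No link between two atoms is gone. N1-N5 drops to a single bond, and C9-C2, triple on the left, drops to a double bond. The formal charges are gone as well. The one group that is changed sits directly on an atom whose bonds change, on both sides: on the alkyne carbon C2 at the left, and on the ring carbon C2 at the right, where C2 is bonded to N6 and to C9.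

Reactants and products keep the structures optimised at B3LYP-D3(BJ)/def2-SVP, at whichever level their energy is computed; the four reaction energies are electronic energies, computed for the gas phase; which member has the lower, that is the more negative, reaction energy is said only for differences above 1.0 kcal/mol; both reaction energies are defined alike: the difference between the separate, relaxed molecules of the two sides, with the left-hand side subtracted.

At B3LYP/def2-SVP the reaction energy of the chloro member is -57.9 kcal/mol and that of the trifluoromethyl member -61.5 kcal/mol, so that the trifluoromethyl member lies 3.6 kcal/mol lower.

At B3LYP-D3(BJ)/def2-SVP the chloro member shows a reaction energy of -65.3 kcal/mol, the trifluoromethyl member one of -68.8 kcal/mol; the two differ by 3.5 kcal/mol, with the trifluoromethyl member the lower.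

Run the trifluoromethyl member's reaction forwards and the chloro member's backwards, on paper: the energy of that exchange is the trifluoromethyl member's reaction energy less the chloro member's.

The shifts from B3LYP/def2-SVP to B3LYP-D3(BJ)/def2-SVP are -7.4 kcal/mol (the chloro member) and -7.3 kcal/mol (the trifluoromethyl member); the difference was -3.6 kcal/mol and becomes -3.5 kcal/mol: a change of 0.1 kcal/mol.

For this class the count runs over 570 pairs, which draw on 377 reactions: one reaction energy shifts by 8.0 kcal/mol and a pair's difference by 0.4 kcal/mol (median sizes); in eight pairs out of ten the difference changes by 0.9 kcal/mol at most; a lower member can be named at B3LYP/def2-SVP in 460 pairs: at B3LYP-D3(BJ)/def2-SVP the same member is lower in 424, the other in none, and the call is too close in 36; this pair is part of that count.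

On a further pair from this class, take the difference as it stands at B3LYP/def2-SVP and use that value at B3LYP-D3(BJ)/def2-SVP: eight pairs out of ten stay within 0.9 kcal/mol; the lower member stays the lower in 424 of 460 pairs that can be ranked; single reaction energies are shifted at least twice as much, 8.0 kcal/mol against 0.4 kcal/mol in the median; the 0.9 kcal/mol reflects how the differences scatter, not how accurate either level is.

This pair's own difference changes by 0.1 kcal/mol between the two settings, within the rule's 0.9 kcal/mol; and the trifluoromethyl member keeps the lower reaction energy from B3LYP/def2-SVP to B3LYP-D3(BJ)/def2-SVP.

How often such an estimate holds was counted on some computed cases of the class; for further cases it may hold less often.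

On the same geometries the more reliable ωB97M-V/def2-TZVP gives reaction energies of -64.3 kcal/mol for the chloro member and -66.4 kcal/mol for the trifluoromethyl member.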